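In `[H]/N=[CH:2]\[N:1](O)N/[CH:3]=[N:4]\C>>[H]/N=[CH:2]\[N:4](C)[C@@H:3]1N[N:1]1O`, what does it take to form N1-C3 and C2-N4 and to break N1-C2, and what correction does the barrier of this step carry? Two carbon-nitrogen bonds form, a carbon-nitrogen bond breaks and a carbon-nitrogen double bond becomes a single bond: this pattern the step shares with the other members of its class, steps that start from one molecule, all from a public data set, all recomputed at one level. The class takes in which changing bonds share an atom and leaves out all else in a structure; in size the members go up to 10 non-hydrogen atoms. The reactant is an open chain. At one end a methyl group stands on N4, and N4 is double-bonded to C3. C3 bears one hydrogen and is joined to a nitrogen with one hydrogen, and this linking nitrogen is bonded to N1. N1 bears a hydroxy group and is joined to C2. C2 bears one hydrogen and ends the chain with a double bond to a nitrogen that also bears one hydrogen. In the step, C3-N4 drops to a single bond. At the saddle point the reacting atoms N1, C2, N4 and C3 form a ring of four atoms. The product has a three-membered ring of C3, N1 and the linking nitrogen, closed by the new bond N1-C3. N1 now bears the hydroxy group and its two ring neighbours. C3 bears one hydrogen and, outside the ring, N4, and it is a stereocentre as drawn. N4 bears the methyl group, C3 and, through the new bond C2-N4, C2 with its hydrogen and its double-bonded nitrogen. In this class one molecule passes through the saddle point; its barriers here are measured from the minimum at the reactant end of the path, at B3LYP-D3(BJ)/def2-SVP, gas phase, on that level's own geometries and harmonic frequencies. A barrier with zero-point energy is the electronic barrier plus the change in the energy that vibrations retain at absolute zero. This step's barrier is 82.3 kcal/mol in electronic energy and 79.8 kcal/mol with zero-point energy: a correction of -2.5 kcal/mol. 97 steps counted for the class: a median correction of -1.9 kcal/mol, four in five between -3.4 kcal/mol and -1.0 kcal/mol; this step's correction lies inside that range. The rule to carry over: electronic barrier less 1.9 kcal/mol gives the barrier with zero-point energy, within 1.5 kcal/mol for at least four in five counted steps. 82.3 kcal/mol less 1.9 kcal/mol leaves 80.4 kcal/mol; computed: 79.8 kcal/mol; the gap, 0.6 kcal/mol, lies inside the margin.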